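At the reactant end of the path nothing has yet changed: the chloride ion `[Cl-:7]` lies beside the bromoester `COC(=O)[CH2:3][Br:8]`, and every bond is as drawn. In the ester, C3 is a methylene carbon. It carries two hydrogens, the bromine Br8, and the carbonyl carbon of the methyl ester group. The chloride Cl7 bears the formal negative charge and is bonded to nothing.

The products, `COC(=O)[CH2:3][Cl:7]` and `[Br-:8]`, fix what has to happen. Cl7-C3 forms and C3-Br8 breaks, and the formal charge ends on Br8. The ester group itself is drawn the same on both sides of the equation. The whole reaction reads `[Cl-:7].COC(=O)[CH2:3][Br:8]>>COC(=O)[CH2:3][Cl:7].[Br-:8]`.

The drawn structures leave several matters open. Does the exchange at C3 pass through an intermediate, or does it run through a single saddle point? Where along the path does that saddle point lie? How long are the two carbon-halogen contacts there, and what energy does the system have? What remains of the old bond near the product end?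

Two conventions are needed for what comes next. For bonding, bond orders are Wiberg bond orders in the IAO basis. For energies, energies are given in electronic energy at B3LYP-D3(BJ)/ma-def2-SVP (with p functions on hydrogen) in a conductor-like polarizable continuum model of acetonitrile, unless something else is named, and a barrier is counted from the complex of the two partners; the geometries were optimised in that medium too.

On the matter of an intermediate, the path runs in one stage. As to the location of the saddle point, the transition state comes at 52% of the stretch of the path in which the bonds change, and judged by how far the bond changes have come, the transition state is central.

The place to examine C3 and its two halogens is therefore the middle of the path, where both contacts to carbon are partial. In the computed profile, 50% into the stretch of the path in which the bonds change, the electronic energy at B3LYP-D3(BJ)/ma-def2-SVP (with p functions on hydrogen) in a conductor-like polarizable continuum model of acetonitrile stands at 13.2 kcal/mol above the complex of the two partners; Cl7-C3 is 2.38 Å long (bond order 0.40), C3-Br8 is 2.51 Å long (0.45).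

How each bond change is distributed along the path is given for each bond separately. For the incoming halogen, Cl7-C3 reaches half of its change at 56% of the stretch of the path in which the bonds change. For the departing one, C3-Br8 reaches half of its change at 47% of that stretch.

Beyond the saddle point the question is what the two contacts and the energy have become once the exchange approaches its end. There, 97% into the stretch of the path in which the bonds change, the electronic energy at B3LYP-D3(BJ)/ma-def2-SVP (with p functions on hydrogen) in a conductor-like polarizable continuum model of acetonitrile stands at 3.2 kcal/mol above the complex of the two partners; Cl7-C3 is 1.89 Å long (bond order 0.88), C3-Br8 is 2.94 Å long (0.06).

What remains is the height of the climb. The path's own level yields a 13.2 kcal/mol barrier in electronic energy above the complex of the two partners at B3LYP-D3(BJ)/ma-def2-SVP (with p functions on hydrogen) in a conductor-like polarizable continuum model of acetonitrile. A second treatment of the same geometries returns a 16.6 kcal/mol barrier in electronic energy above the complex of the two partners at ωB97M-V/def2-TZVP//B3LYP-D3(BJ)/ma-def2-SVP (with p functions on hydrogen) in a conductor-like polarizable continuum model of acetonitrile.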